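The forecaster could see the two reactants, `C[CH:4]=[C:2]=[CH2:7]` and `O=[C:3]=[NH:1]`, the product `C[CH:4]([C:3](=O)[NH2:1])[C:2]#[CH:7]`, and which bonds change; no energy and no geometry of the saddle point was available to it. The drawn structures already fix the bookkeeping. C4-C3 forms and N1-H7 forms, while C7-H7 breaks. The six reacting atoms N1, C3, C4, C2, C7 and H7 close a ring at the transition state, and the product side is one molecule.

The forecaster reasoned that C4 would act as the nucleophilic carbon toward C3. It thought the methyl group on C4 should add some electron density at the attacking carbon. The forecaster judged C3 to be strongly electrophilic because of its two heteroatom neighbours, and it therefore expected the carbon-carbon bond to be fairly developed at the saddle point. The hydrogen was expected to sit roughly between carbon and nitrogen. The forecaster concluded that such a saddle point should be central between the two sides. For the barrier, the forecaster argued that H7 would have to leave a rather strong bond to an allenic carbon. It also reasoned that a cumulene would have to reorganise into a linear alkyne, so it expected a climb above that of an ordinary ene reaction with a reactive partner.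

The geometry comes next. The calculation places C4-C3 at 2.09 Å and N1-H7 at 1.38 Å and C7-H7 at 1.33 Å at the transition state. To judge what these distances mean for the bonding, a definition is needed: bond orders are Wiberg bond orders in the IAO basis and charges are IAO charges, at B3LYP-D3(BJ)/def2-SVP on the data set's geometries. With it the calculation gives a C4-C3 bond order of 0.39 at the transition state, an N1-H7 bond order of 0.39 and a C7-H7 bond order of 0.45. On the two forming bonds: at the transition state, N1-H7 and C4-C3 are about equally far along. On how far each has come: C4-C3 has made 42% of its change in bond order at the transition state, and N1-H7 has made 44% of its change in bond order. For the breaking bond, C7-H7 has made 51% of its change in bond order. Over all three, on average the three forming and breaking bonds stand at 46% of their change in bond order, and the calculation gives a synchronicity of 0.94 at the transition state. The remaining ring bonds carry a C4-C2 bond order of 1.46 at the transition state, a C2-C7 bond order of 2.26 and a C3-N1 bond order of 1.64. The charges at the new carbon-carbon contact show C4 with a charge of -0.20 e and C3 with a charge of 0.46 e. Around the hydrogen the calculation finds C7 with a charge of -0.35 e, H7 with a charge of 0.24 e and N1 with a charge of -0.48 e.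

The question of height needs a convention: the level is B3LYP-D3/TZVP in the gas phase and the energies are given in electronic energy, unless something else is named; a barrier is counted from the separate reactants, each as the data set optimised it on its own. The energies are the RGD1 data set's own, at B3LYP-D3/TZVP; the set assigned the saddle point to this reaction with a trained classifier and reports no path followed from it at a DFT level; bond orders and charges are ours, at B3LYP-D3(BJ)/def2-SVP on the data set's geometries. The calculation gives a barrier of 40.8 kcal/mol in electronic energy at B3LYP-D3/TZVP in the gas phase (above the separate reactants, each as the data set optimised it on its own). For the balance of the two sides it gives a reaction energy of -10.0 kcal/mol in electronic energy at B3LYP-D3/TZVP in the gas phase (between the molecules of the two sides, each as the data set optimised it on its own). The back reaction faces a 50.8 kcal/mol reverse barrier in electronic energy at B3LYP-D3/TZVP in the gas phase (above the product as the data set optimised it on its own).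

The verdicts are taken item by item. On the forming carbon-carbon bond: the blind forecast of 2.10 Å for C4-C3 at the transition state came out 0.01 Å too long, which counts as a hit. On the breaking bond to hydrogen: the forecast of 1.35 Å for C7-H7 came out 0.02 Å too long, which counts as a hit. On the position of the saddle point: the blind forecast that the transition state would be central holds: this is a central transition state. On the height: the blind forecast of 34.0 kcal/mol for the barrier in electronic energy at B3LYP-D3/TZVP in the gas phase (above the separate reactants, each as the data set optimised it on its own) came out 6.8 kcal/mol too low.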